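A: Begin with what the forecaster could see, and what it could see nothing of. It had the reactant `C=[CH:1][N:4](C)[C:8](C)=[O:5]`, the product `C=[CH:1][O:5]/[C:8](C)=[N:4]/C`, the bonds that change, the level and the medium. It had no energy, no length and no bond order from the calculation.

B: And what do the drawings themselves say?

A: The vinyl carbon C1 sits on the amide nitrogen N4 at the start and on the oxygen O5 at the end. C1-O5 forms and N4-C1 breaks. N4-C8 rises to a double bond, and C8-O5 drops to a single bond. The reacting atoms C1, N4, C8 and O5 make a ring of four atoms at the transition state.

B: How did the forecaster get from there to a barrier?

A: The forecaster reasoned that a migration through so tight a ring would be costly. It reasoned that the delocalisation of the amide would have to be disrupted on the way, which should add to the cost. The forecaster thought that the double bond on the migrating carbon could lean toward the oxygen, so the barrier should stay below those of the worst alkyl shifts.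

B: And the look of the transition state?

A: The forecaster judged the amide to be more stable than its isomer, so it expected this direction to cost energy. From that it inferred that the transition state would look like the product rather than the reactant. The forecaster pictured the new bond to oxygen as already fairly short, and it expected the old bond to nitrogen to be stretched further than that.

B: Then take the geometry first. Where does the bond to nitrogen begin?

A: The optimised reactant has an N4-C1 distance of 1.41 Å at the reactant end of the path. At the saddle point the calculation finds an N4-C1 distance of 1.83 Å at the transition state. On this length, the forecast of 1.95 Å for N4-C1 is 0.12 Å longer than the calculated value and counts as a hit.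

B: And the bond to oxygen?

A: The same structure shows a C1-O5 distance of 1.72 Å, and the path ends with a C1-O5 distance of 1.37 Å at the product end of the path. The blind forecast of 1.80 Å for C1-O5 at the transition state is 0.08 Å longer than the calculated value and counts as a hit.

B: Lengths are one measure. What do the bond orders give?

A: A word on definitions: the bond orders are of Wiberg's kind, in the IAO basis and the charges are IAO charges, at B3LYP-D3(BJ)/def2-SVP. The two bonds to C1 carry a C1-O5 bond order of 0.57 at the transition state and an N4-C1 bond order of 0.51. The other two sides of the ring have an N4-C8 bond order of 1.55 and a C8-O5 bond order of 1.28.

B: How far along is that, counted as progress?

A: In the calculation, C1-O5 has made 55% of its change in bond order, and N4-C1 has made 53% of its change in bond order. As for the position on the path, the blind forecast that the transition state would be late does not hold: the transition state is central.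

B: Does the path have any intermediate stop?

A: The path has a single stage.

B: Now the energies. On what footing?

A: The convention: what follows is electronic energy at M06-2X/def2-TZVP on geometries from B3LYP-D3(BJ)/def2-SVP in the gas phase wherever nothing else is named, with each barrier counted from the minimum at the reactant end of the path. Between the two isomers there is a 15.8 kcal/mol reaction energy in electronic energy between the minima at the two ends of the path at M06-2X/def2-TZVP//B3LYP-D3(BJ)/def2-SVP in the gas phase.

B: And how high is the climb, and does it depend on the functional?

A: One functional yields a 59.8 kcal/mol barrier in electronic energy above the minimum at the reactant end of the path at ωB97M-V/def2-TZVP//B3LYP-D3(BJ)/def2-SVP in the gas phase. The geometry level itself has a 61.6 kcal/mol barrier in electronic energy above the minimum at the reactant end of the path at B3LYP-D3(BJ)/def2-SVP in the gas phase. The third value is a 62.2 kcal/mol barrier in electronic energy above the minimum at the reactant end of the path at M06-2X/def2-TZVP//B3LYP-D3(BJ)/def2-SVP in the gas phase. Set against that number, the blind forecast of 47.0 kcal/mol for the barrier in electronic energy above the minimum at the reactant end of the path at M06-2X/def2-TZVP//B3LYP-D3(BJ)/def2-SVP in the gas phase lies 15.2 kcal/mol under the calculated value.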